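In `CCOC(=O)[C@@H:7](C)[c:9]1[n:4][o:2][c:8](=O)[o:1]1>>CCOC(=O)[C@@H:7](C)[N:4]=[C:9]=[O:1].O=[C:8]=[O:2]` the bond C7-N4 forms, while C7-C9, N4-O2 and C8-O1 break. The step drawn here, read from left to right, is a loss of carbon dioxide from a dioxazolone to an isocyanate (the Lossen type). The drawing shows a five-membered ring of C9, N4, O2, C8 and O1, with C7 attached at C9 and carrying the ester group and a methyl group. C7 has to move from C9 onto N4. C8 leaves with O2 and its carbonyl oxygen as carbon dioxide, and O1 stays on C9 in the isocyanate. In the products, C9-O1 rises to a double bond, and O2-C8 rises to a double bond.

How high is the saddle point between these structures? What number does "the barrier" become when the kind of energy changes, and from which minimum is it counted?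

Throughout, barriers are counted from the reactant at its lowest located minimum; unless something else is named they are given in electronic energy, in the gas phase, at ωB97M-V/def2-TZVP//B3LYP-D3(BJ)/def2-SVP. For the bare electronic energy, the calculation finds a 41.8 kcal/mol barrier in electronic energy above the reactant at its lowest located minimum at ωB97M-V/def2-TZVP//B3LYP-D3(BJ)/def2-SVP in the gas phase. With zero-point energy included, the saddle point stands at a 38.5 kcal/mol barrier in electronic energy with zero-point energy above the reactant at its lowest located minimum at ωB97M-V/def2-TZVP//B3LYP-D3(BJ)/def2-SVP in the gas phase. Going from electronic energy to electronic energy with zero-point energy at B3LYP-D3(BJ)/def2-SVP in the gas phase lowers the barrier, counted from the reactant at its lowest located minimum, by 3.3 kcal/mol. Enthalpy places it at a 39.2 kcal/mol barrier in enthalpy above the reactant at its lowest located minimum at ωB97M-V/def2-TZVP//B3LYP-D3(BJ)/def2-SVP in the gas phase.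

The free energy of activation is the free-energy difference between the saddle point and the starting minimum, the quantity that transition-state theory places in the exponent of a rate constant. The harmonic treatment yields a 37.6 kcal/mol barrier in free energy (harmonic, 1 atm) above the reactant at its lowest located minimum at ωB97M-V/def2-TZVP//B3LYP-D3(BJ)/def2-SVP in the gas phase. Going from electronic energy to free energy (harmonic, 1 atm) at B3LYP-D3(BJ)/def2-SVP in the gas phase lowers the barrier, counted from the reactant at its lowest located minimum, by 4.2 kcal/mol. A separate treatment of the low modes arrives at a 37.8 kcal/mol barrier in free energy (low modes after Grimme, 1 atm) above the reactant at its lowest located minimum at ωB97M-V/def2-TZVP//B3LYP-D3(BJ)/def2-SVP in the gas phase. The other standard state appears in a 37.6 kcal/mol barrier in free energy (harmonic, 1 M) above the reactant at its lowest located minimum at ωB97M-V/def2-TZVP//B3LYP-D3(BJ)/def2-SVP in the gas phase. Combined with the low-mode treatment, it appears in a 37.8 kcal/mol barrier in free energy (low modes after Grimme, 1 M) above the reactant at its lowest located minimum at ωB97M-V/def2-TZVP//B3LYP-D3(BJ)/def2-SVP in the gas phase.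

The remaining question concerns the zero of the count. Every figure so far starts from the reactant at its lowest located minimum. The minimum at the reactant end of the path is a starting point of its own, and from it the calculation reports a 41.8 kcal/mol barrier in electronic energy above the minimum at the reactant end of the path at ωB97M-V/def2-TZVP//B3LYP-D3(BJ)/def2-SVP in the gas phase.

What remains is where the step leads: `CCOC(=O)[C@@H](C)N=C=O` and `O=C=O`. The step ends in a -41.7 kcal/mol reaction energy in electronic energy between the minima at the two ends of the path at ωB97M-V/def2-TZVP//B3LYP-D3(BJ)/def2-SVP in the gas phase. The same path shows a -46.7 kcal/mol reaction energy in electronic energy between the minima at the two ends of the path at B3LYP-D3(BJ)/def2-SVP in the gas phase.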